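`[F:6][C:2][F:8].CC(C)(c1c(F)c(F)c(F)c(F)c1F)[C:9]#[CH:1]`

The question is which bonds among C2, C1 and C9 have to be made and which have to be broken in `[F:6][C:2][F:8].CC(C)(c1c(F)c(F)c(F)c(F)c1F)[C:9]#[CH:1]>>CC(C)(c1c(F)c(F)c(F)c(F)c1F)[C:9]1=[CH:1][C@:2]1([F:6])[F:8]`, and what stands at these three atoms.

As drawn, from left to right, this step is an addition of a singlet carbene to an alkyne (a cyclopropene forms).

Two bonds have to be made, C2-C1 and C2-C9, and both end at the carbene carbon. No pair of atoms bonded on the left side stands apart on the right side. Among the bonds already present, the drawn change lies between C1 and C9, a triple bond in the alkyne and a double bond in the product.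

The carbene, `[F:6][C:2][F:8]`, is one carbon, C2, carrying the two fluorine atoms F6 and F8; it bears no hydrogen, and no formal charge is drawn on it. The other reactant, `[CH:1]#[C:9]C(C)(C)c1c(F)c(F)c(F)c(F)c1F`, is a terminal alkyne. Its end carbon C1 bears one hydrogen. Its inner carbon C9 is bonded to a carbon that carries two methyl groups and a pentafluorophenyl group and bears no hydrogen. That group is a six-membered aromatic carbon ring with fluorine on each of its five free positions.

The product, `CC(C)([C:9]1=[CH:1][C:2]1([F:6])[F:8])c1c(F)c(F)c(F)c(F)c1F`, is a cyclopropene whose three ring atoms are C1, C2 and C9. C2 has two neighbours in the carbene and four in the product: C1, C9, F6 and F8. It is the saturated carbon of the ring, and C1 and C9 are its two alkene carbons.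

A reaction energy is the difference between the separate, relaxed molecules of the two sides; electronic energies in the gas phase are used throughout; one set of geometries, optimised at B3LYP-D3(BJ)/def2-SVP, serves both levels.

This step's reaction energy is -58.7 kcal/mol at B3LYP-D3(BJ)/def2-SVP and -50.5 kcal/mol at B3LYP-D3(BJ)/def2-TZVP: the reaction energy shifts by +8.2 kcal/mol.

Within the class, over 239 counted steps, the median shift is +8.1 kcal/mol and eight of ten fall between +6.8 kcal/mol and +9.2 kcal/mol; this step is among those counted and lies inside that span.

For a further step of this class, the estimate of the reaction energy at B3LYP-D3(BJ)/def2-TZVP is the value at B3LYP-D3(BJ)/def2-SVP plus 8.1 kcal/mol, with a margin of 1.3 kcal/mol (how far that span reaches from its median); that margin is on the change of level alone.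

Worked on this step, -58.7 kcal/mol plus 8.1 kcal/mol makes -50.6 kcal/mol, where B3LYP-D3(BJ)/def2-TZVP gives -50.5 kcal/mol, 0.1 kcal/mol away, inside the margin.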